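What are the atoms doing in this step, and what can I carry over to a further step of the same class?

Start with the groups on the reacting atoms, as drawn in `C/[N+:3]([CH2-:4])=[CH:6]/C.Cl[C:1]#[CH:8]>>C[N:3]1[CH2:4][CH:8]=[C:1](Cl)[C@@H:6]1C`. As drawn, from left to right, this step is a 1,3-dipolar cycloaddition of an azomethine ylide to an alkyne. In the ylide `C/[N+:3]([CH2-:4])=[CH:6]/C`, N3 carries a methyl group and a formal positive charge, and it is doubly bonded to C6, which bears a methyl group and one hydrogen. C4 is a methylene end with a formal negative charge, bonded to N3. The alkyne `Cl[C:1]#[CH:8]` has chlorine on C1 and hydrogen on C8. The product `C[N:3]1[CH2:4][CH:8]=[C:1](Cl)[C@@H:6]1C` is an uncharged ring of five atoms: N3, C4, C8, C1 and C6. Two bonds are new on the product side, C6-C1 and C4-C8. Nothing is gone outright. C6-N3 drops to a single bond, and C1-C8 drops to a double bond. In the product, chlorine stands on C1, which is bonded to C6, and hydrogen stands on C8, which is bonded to C4. C6 is a stereocentre, bearing methyl, hydrogen, N3 and C1.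

By reaction energy is meant the difference between the separate, relaxed molecules of the two sides; the geometries come from B3LYP-D3(BJ)/def2-SVP and stay the same at both levels; the energies are electronic, in the gas phase. This step's reaction energy is -92.1 kcal/mol at B3LYP-D3(BJ)/def2-SVP and -84.7 kcal/mol at B3LYP-D3(BJ)/def2-TZVP: the reaction energy shifts by +7.4 kcal/mol. For this class (482 counted steps), the median shift is +7.2 kcal/mol and eight of ten fall between +5.8 kcal/mol and +8.2 kcal/mol; among those counted, this step lies inside that span. For a further step in this class, add 7.2 kcal/mol to its reaction energy at B3LYP-D3(BJ)/def2-SVP to estimate the one at B3LYP-D3(BJ)/def2-TZVP, with a margin of 1.4 kcal/mol (how far the span above reaches from its median); that margin is on the change of level alone. On this step: -92.1 kcal/mol plus 7.2 kcal/mol gives -84.9 kcal/mol, where B3LYP-D3(BJ)/def2-TZVP gives -84.7 kcal/mol, a gap of 0.2 kcal/mol, inside the margin.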